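One bond has to be made and one broken in the step `C[NH:1][C:4](O)(O)[CH:3]=[CH2:9]>>C[NH:1][CH2:9][CH:3]=[C:4](O)O`. By its class are meant the steps of two public data sets, computed anew, that share its pattern of bonds formed, broken and changed in order between the same elements. C9-N1 forms. N1-C4 breaks. The step is the isomerisation of one molecule: no atom enters or leaves, and reactant and product share one formula. The reactant `[CH2:9]=[CH:3][C:4](O)(O)[NH:1]C` is an open chain with no ring. C4 carries no hydrogen; it is a saturated carbon with four single bonds, to two hydroxyl oxygens, to the nitrogen N1 and to the vinyl carbon C3. N1 bears a methyl group and one hydrogen besides its bond to C4. C3 bears one hydrogen and is joined by a double bond to C9, a terminal methylene carbon with two hydrogens. Read along the chain, the reacting atoms run N1, C4, C3, C9, and the carbon that receives the nitrogen lies two bonds from the carbon that gives it up. The reacting atoms form a ring of four atoms at the saddle point. The methylamino group passes as a unit from C4 to C9: its methyl group and its hydrogen stay on N1. Both hydroxyl groups stay on C4, and no hydrogen changes its atom. In the product `C[NH:1][CH2:9][CH:3]=[C:4](O)O`, N1 is bonded to C9, now a saturated methylene carbon; C9-C3 drops to a single bond, C4-C3 rises to a double bond, and C4 now bears that double bond beside its two hydroxyl groups. Geometries from B3LYP-D3(BJ)/def2-SVP; on them electronic energies in the gas phase, barriers from the minimum at the reactant end of the path. This step's barrier reads 68.9 kcal/mol at M06-2X/def2-TZVP and 67.4 kcal/mol at ωB97M-V/def2-TZVP, a move by -1.5 kcal/mol. For that change the class's median is -1.5 kcal/mol over 181 steps computed alike; eight of ten lie between -2.2 kcal/mol and -0.9 kcal/mol; this step lies inside that span. A next step of this class computed alike: its barrier at M06-2X/def2-TZVP plus the class's median, give or take 0.7 kcal/mol, is what to expect at ωB97M-V/def2-TZVP: it held in eight of ten or more of these steps. For this step too the sum came within the allowance: 67.4 kcal/mol, 0.0 kcal/mol from its barrier at ωB97M-V/def2-TZVP; without the median added the miss is 1.5 kcal/mol; this step is one of the 181 steps counted.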